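The step as drawn is `C[C:3]#[CH:4].C1CCC([S:6][OH:2])C1>>C[C:3](=[CH2:4])[S@:6](C1CCCC1)=[O:2]`. The step drawn here, read from left to right, is a syn addition of a sulfenic acid to an alkyne over five centres, giving the vinyl sulfoxide.

On the alkyne, propyne, a methyl group sits on C3 and a single hydrogen on C4, and nothing else is attached to either carbon beyond the triple bond between them. In the sulfenic acid, S6 carries a cyclopentyl group, a saturated five-membered carbon ring attached through one of its carbons, and O2, and O2 carries H2. H2 passes from O2 to C4: O2-H2 breaks and C4-H2 forms. S6 bonds to C3, the alkyne carbon that bears the methyl group, and C3-S6 forms. C4-C3, drawn triple in propyne, is drawn double in the product. C4 is a methylene end there, with the former H2 as one of its two hydrogens, while C3 carries the methyl group and S6. The link from S6 to O2, single in the acid, is drawn double in the product, where S6 is drawn with a defined configuration.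

No structure was relaxed in a solvent model: each such model acts on the gas-phase geometries as they are; as its zero a barrier has the separated molecules; the barriers told here are electronic energies, all at B3LYP-D3(BJ)/def2-SVP. This step has a barrier of 7.5 kcal/mol in the gas phase and one of 9.1 kcal/mol in a conductor-like polarizable continuum model of toluene; that makes a shift of +1.6 kcal/mol. Among the steps counted for the class, 338 in all, eight of ten shifts lie from +1.4 kcal/mol to +2.1 kcal/mol, around a median of +1.8 kcal/mol; this step, itself counted, lies within that span. For a further step that belongs to this class, the class's rule gives that step's barrier in the conductor-like model of toluene as the one in the gas phase plus 1.8 kcal/mol; the margin on that is 0.4 kcal/mol, the farthest that the span runs from its median; such a margin leaves the continuum model's own error aside. With this step's own numbers the rule reads 7.5 kcal/mol plus 1.8 kcal/mol, or 9.3 kcal/mol, beside 9.1 kcal/mol computed in the conductor-like model of toluene; the two lie 0.2 kcal/mol apart, inside the margin; had nothing been added, 1.6 kcal/mol would lie between the two.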